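The question is this: for the step from `CC(=O)[C:5]1=[CH:3][CH:2]=[CH:9][C@H:4]1[Si:6](C)(C)C` to `CC(=O)C1=C[C@H]([Si](C)(C)C)C=C1`, how high is the barrier, how long are the two bonds to silicon at the transition state, and where along the path does that transition state stand?

The forecaster saw the structures, the bonds that change, the level and the medium, and it saw no number of the calculation. The drawn reactant holds a five-membered carbon ring. C4 is the saturated ring carbon and carries the trimethylsilyl group through Si6, while C5 next to it carries the acetyl group. The ring double bonds of the reactant are C3-C5 and C2-C9. In the product the silyl group sits on C9, the acetyl group still sits on C5, and the ring double bonds are C4-C5 and C2-C3. So Si6-C9 forms and Si6-C4 breaks, C4-C5 and C2-C3 rise to double bonds, and C9-C2 and C3-C5 drop to single bonds.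

As drawn, from left to right, this step is a [1,5]-sigmatropic shift of a silyl group around a cyclopentadiene ring.

The forecaster reasoned that silicon, large and soft, could bridge two adjacent ring carbons with both partial bonds long. It pictured silicon at the saddle point as a bridge over C4 and C9. It reasoned that a weak, polar silicon-carbon bond and a ring able to take up electron density would make the move easy. The acetyl group was expected to keep its conjugation at a terminus of the diene (a mistake, as C5 is an inner carbon of the product's diene) and to lower the barrier a little, since it should stabilise the partly anionic ring. The forecaster guessed one figure for the free-energy barrier from these considerations. The forecaster reasoned that moving silicon one carbon away from the acetyl-bearing carbon would make the step somewhat downhill, and that this would pull the transition state toward the reactant side. The transition state was thought to be early. The forecaster expected the breaking bond Si6-C4 to be stretched at that point, and the forming bond Si6-C9 should be somewhat the longer of the two.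

The energies come next. Barriers are counted from the minimum at the reactant end of the path; unless something else is named they are given in free energy (harmonic, 1 M), in the gas phase, at M06-2X/def2-TZVP//B3LYP-D3(BJ)/def2-SVP. The step carries a 1.8 kcal/mol reaction energy in free energy (harmonic, 1 M) between the minima at the two ends of the path at M06-2X/def2-TZVP//B3LYP-D3(BJ)/def2-SVP in the gas phase. The barrier in free energy (harmonic, 1 M) above the minimum at the reactant end of the path in the gas phase, always with the saddle point and the minima on both sides as optimised at B3LYP-D3(BJ)/def2-SVP, comes to 15.1 kcal/mol at B3LYP-D3(BJ)/def2-SVP, 15.2 kcal/mol at B3LYP/6-31G(d), 12.5 kcal/mol at ωB97M-V/def2-TZVP, 14.5 kcal/mol at ωB97X-D/def2-SVP and 11.7 kcal/mol at M06-2X/def2-TZVP. The blind forecast of 16.0 kcal/mol for the barrier in free energy (harmonic, 1 M) above the minimum at the reactant end of the path at M06-2X/def2-TZVP//B3LYP-D3(BJ)/def2-SVP in the gas phase lies 4.3 kcal/mol over the calculated value.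

The geometry comes next, bond by bond. Silicon starts out bonded to C4, with Si6-C4 at 1.96 Å at the reactant end of the path. The saddle point, which has a single imaginary frequency of 258i cm-1, shows Si6-C4 at 2.24 Å at the transition state. The forecast of 2.30 Å for Si6-C4 is 0.06 Å longer than the calculated value and counts as a hit.

Silicon ends up bonded to C9, with Si6-C9 at 1.95 Å at the product end of the path. The saddle point shows Si6-C9 at 2.21 Å at the transition state. The forecast of 2.45 Å for Si6-C9 is 0.24 Å longer than the calculated value. Si6-C9 at the transition state, 2.21 Å, and Si6-C4, 2.24 Å, are about the same. Of the stretching of the two forming and breaking bonds in the imaginary mode, Si6-C9 makes up 52%.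

What remains is the position of the saddle point along the path, and for that the electrons in the changing bonds are the measure. By bond order is meant the Wiberg bond order in the IAO basis, by charge the IAO charge, at B3LYP-D3(BJ)/def2-SVP. The two bonds to silicon appear in the calculation as Si6-C9 with a bond order of 0.39 at the transition state and Si6-C4 with a bond order of 0.34. Two of the ring bonds stand as C4-C5 with a bond order of 1.31 and C2-C3 with a bond order of 1.50. The other two ring bonds stand as C9-C2 with a bond order of 1.30 and C3-C5 with a bond order of 1.34. Counted between the two ends of the path, Si6-C9 stands at 52% of its change in bond order, and Si6-C4 stands at 57% of its change in bond order. For the pair, the two forming and breaking bonds have made 54% of their change in bond order on average. The blind forecast that the transition state would be early does not hold: this is a central transition state.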